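How high is the barrier when this biaryl turns about the bond between its rings? Here is the drawing: `N1(c2c(c3[c:8]([c:9]([cH:2]2)-[c:5]2[c:7]4c(cc[cH:1]2)ccc[cH:6]4)[CH2:3]CCC3)C#N)CCc2ccccc2C1`. The bond to watch is C5-C9, which joins a naphthalene at C5 to a benzene ring at C9. That benzene ring also carries a nitrile, a saturated nitrogen ring fused to its own benzene, and a saturated carbon ring fused on at C8. The motion is the passage of two joined aromatic rings through one plane. Of the four atoms beside the axis, C8 belongs to a fused ring, C2 bears a hydrogen, C7 belongs to a fused ring and C1 bears a hydrogen. The neural network potential OrbMol v2 gave energies and geometries.

The forecaster looked first at the moving bond and saw both rings hindered there, with the peri hydrogen H6 pointing back at it from the naphthalene side and the methylene bearing H3 standing at C8 on the benzene side. The specified passage seemed the easier one, since it kept H6 away from that methylene and paired it with H2, leaving H1 to meet the methylene. Each pairing still looked like a real clash, and the forecaster pictured the saddle point relieving it by bending the rings, opening the angles at C5 and C9 and buckling the naphthalene a little. The saturated ring was tied back and able to pucker aside, which seemed to take a little off the barrier. The nitrile and the amine ring sat too far away to do much, and conjugation across the bond promised little help in the flat form. The forecaster settled on a barrier a little above that of a singly ortho-methylated biphenyl and well below that of a doubly ortho-substituted one, with a starting form nearly perpendicular but pushed slightly off by dispersion and asymmetry.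

Now for the calculation, geometry first. The potential was trained to match ωB97M-V in def2-TZVPD. At the start the twist about C5-C9 is about 70°, at the transition state 15°, at the end about 80°. The guess of 80° for the twist at the start was about 10° too wide. At the transition state C7 faces C2 and C1 faces C8. At the transition state, where C7 meets C2, H6···H2 is down to 1.61 Å. On the edge where C1 faces C8, the closest contact at the saddle point is H1···H3 at 1.72 Å. At the transition state the dihedral angle C7-C5-C9-C8 comes to 157°. Next, the frame around the moving bond. The angle C7-C5-C9 moves from 120° through 125° in the transition state to 120°. C5-C9 reads 1.52 Å in the transition structure, against 1.49 Å at the start and 1.49 Å at the end. Then the energy, which answers the opening question. The scale is gas-phase electronic energy, from the starting form. The path passes through a saddle point 27.4 kcal/mol above the start. The path began from a single starting conformer. For the barrier the forecast stood at 13.0 kcal/mol, 14.4 kcal/mol too low. The end lies at 0.0 kcal/mol against the start, which counts as level. A second flat form, C7 beside C8, was left out.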